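`C[C@H:1]([C:7](CC#N)=[O:9])[Si:3](C)(C)C`

Start with what you can read off the drawing. C1 carries a methyl group, a hydrogen and Si3, and Si3 carries three methyl groups of its own. Right next to C1 stands C7, a carbonyl carbon that bears O9 as its doubly bonded oxygen and a cyanomethyl group as its other substituent. Here is the step: `C[C@H:1]([C:7](CC#N)=[O:9])[Si:3](C)(C)C>>C/[CH:1]=[C:7](\CC#N)[O:9][Si:3](C)(C)C`. As drawn, from left to right, this step is a 1,3-shift of a silyl group from carbon to oxygen.

What must change, then? Compare the two sides and you see that Si3-O9 forms and Si3-C1 breaks. You also see that C1-C7 rises to a double bond and C7-O9 drops to a single bond. On the right, O9 carries the silyl group, C7 keeps its cyanomethyl group and C1 keeps its methyl group and hydrogen.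

Now suppose you had only these drawings, as a forecaster did. The forecaster reasoned that silicon would readily expand its coordination. It expected O9 to bind to silicon first and Si3-C1 to break only once that contact was substantially formed. That sequence should give the path two stages, one with O9 coming in and one with C1 departing. The forecaster argued that the gain from a stronger silicon-oxygen bond would keep the transition state from moving toward the product end, and it expected a central position. The forecaster assumed that the shift of silicon from C1 to O9 would not come easily, and it guessed a barrier to match.

You need two conventions for the walk along the path. What follows is electronic energy at B3LYP-D3(BJ)/def2-SVP in the gas phase wherever nothing else is named, with each barrier counted from the minimum at the reactant end of the path. The charges are IAO charges and the bond orders are of Wiberg's kind, in the IAO basis.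

Where do Si3-O9 and Si3-C1 stand in the middle of the stretch? At 50% of the stretch of the path in which the bonds change the electronic energy at B3LYP-D3(BJ)/def2-SVP in the gas phase is 32.9 kcal/mol above the minimum at the reactant end of the path, with Si3-O9 at 2.05 Å (bond order 0.35), Si3-C1 at 2.31 Å (0.34).

Where does the transition state lie? The transition state lies at 51% of the stretch of the path in which the bonds change. The blind forecast that the transition state would be central holds: the two forming and breaking bonds have made 53% of their change in bond order at the transition state, on average: by that measure (under 40% early, over 60% late) it is central; where it lies on the way, in per cent of the stretch, is another measure.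

Do the two bonds at silicon change together or one after the other? Si3-O9 reaches half of its change at 53% of the stretch of the path in which the bonds change, and Si3-C1 reaches half of its change at 46% of that stretch. The blind forecast that Si3-O9 would change before Si3-C1 along the path has the numbers leaning against it: they put Si3-C1 ahead, though not by enough on every measure for a firm call.

On the shape of the path, the forecast that the path would run in two stages does not hold: the path has a single stage.

How high is the climb? The calculation gives a barrier in electronic energy above the minimum at the reactant end of the path at ωB97M-V/def2-TZVP//B3LYP-D3(BJ)/def2-SVP in the gas phase that comes to 29.4 kcal/mol. Beside it stands a barrier in electronic energy above the minimum at the reactant end of the path at B3LYP-D3(BJ)/def2-SVP in the gas phase that comes to 32.9 kcal/mol. The blind forecast of 33.0 kcal/mol for the barrier in electronic energy above the minimum at the reactant end of the path at B3LYP-D3(BJ)/def2-SVP in the gas phase was 0.1 kcal/mol too high, which counts as a hit.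

Now take Si3-O9 and Si3-C1 again, on the other side of the saddle point: at 75% of the stretch of the path in which the bonds change the electronic energy at B3LYP-D3(BJ)/def2-SVP in the gas phase is 25.1 kcal/mol above the minimum at the reactant end of the path, with Si3-O9 at 1.85 Å (bond order 0.57), Si3-C1 at 2.55 Å (0.10).

Mind you, the point at 75% of that stretch is not the path's end: its energy stands 36.5 kcal/mol above the minimum at the product end of the path. The step has a reaction energy of -11.4 kcal/mol in electronic energy between the minima at the two ends of the path at B3LYP-D3(BJ)/def2-SVP in the gas phase.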